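A: On the left of `Clc1ccc(-[c:13]2[cH:1][cH:2][c:5]([O:4][CH2:10][CH:6]=[CH2:9])[cH:7][cH:8]2)cc1>>Clc1ccc([C:13]2=[CH:1][C@H:2]([CH2:9][CH:6]=[CH2:10])[C:5](=[O:4])[CH:7]=[CH:8]2)cc1`, O4 links ring carbon C5 to the allyl methylene C10, C2 next to C5 carries only hydrogen, and a chlorophenyl group sits on C13, opposite C5.

B: Which bonds change?

A: C2-C9 forms and O4-C10 breaks. C5-O4 and C10-C6 rise to double bonds, while C2-C5 and C6-C9 drop to single bonds. Around the ring, C2-C1 drops to a single bond, and C1-C13 and C8-C7 rise to double bonds. C2, C5, O4, C10, C6 and C9 make up the six-membered chair ring of the transition state.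

B: What kind of step is that?

A: The step drawn here, read from left to right, is a Claisen-type [3,3]-sigmatropic rearrangement of an allyl vinyl or allyl aryl ether, sulfide or amine.

B: What would one expect from the structures alone?

A: The forecaster reasoned that giving up the sextet of the ring would be the main cost. It expected the breaking of O4-C10 to be the dominant effort. It thought the chlorophenyl group would lower the barrier only slightly. The forecaster argued that the carbon-oxygen double bond and the new carbon-carbon bond should pay for what is lost. It reasoned that the lost sextet would eat into that gain. It expected the step to run downhill.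

B: How do we count?

A: Energies are given in electronic energy at ωB97M-V/def2-TZVP//B3LYP-D3(BJ)/def2-SVP in the gas phase, unless something else is named, and a barrier is counted from the reactant at its lowest located minimum.

B: And the climb itself?

A: The calculation arrives at a barrier of 40.6 kcal/mol in electronic energy above the reactant at its lowest located minimum at ωB97M-V/def2-TZVP//B3LYP-D3(BJ)/def2-SVP in the gas phase. The blind forecast of 31.0 kcal/mol for the barrier in electronic energy above the reactant at its lowest located minimum at ωB97M-V/def2-TZVP//B3LYP-D3(BJ)/def2-SVP in the gas phase lies 9.6 kcal/mol under the calculated value.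

B: Now the other kinds of energy.

A: Zero-point energy is the vibrational energy that a molecule keeps even in its lowest state. With it comes a barrier of 39.1 kcal/mol in electronic energy with zero-point energy above the reactant at its lowest located minimum at ωB97M-V/def2-TZVP//B3LYP-D3(BJ)/def2-SVP in the gas phase. The next entry is a barrier of 38.8 kcal/mol in enthalpy above the reactant at its lowest located minimum at ωB97M-V/def2-TZVP//B3LYP-D3(BJ)/def2-SVP in the gas phase.

B: And beyond that?

A: Next stands a barrier of 40.1 kcal/mol in free energy (harmonic, 1 atm) above the reactant at its lowest located minimum at ωB97M-V/def2-TZVP//B3LYP-D3(BJ)/def2-SVP in the gas phase. Treating the low modes differently brings a barrier of 39.7 kcal/mol in free energy (low modes after Grimme, 1 atm) above the reactant at its lowest located minimum at ωB97M-V/def2-TZVP//B3LYP-D3(BJ)/def2-SVP in the gas phase. The change of standard state yields a barrier of 40.1 kcal/mol in free energy (harmonic, 1 M) above the reactant at its lowest located minimum at ωB97M-V/def2-TZVP//B3LYP-D3(BJ)/def2-SVP in the gas phase, and both changes at once yield a barrier of 39.7 kcal/mol in free energy (low modes after Grimme, 1 M) above the reactant at its lowest located minimum at ωB97M-V/def2-TZVP//B3LYP-D3(BJ)/def2-SVP in the gas phase.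

B: What about other levels on the same geometries?

A: On the geometries optimised at B3LYP-D3(BJ)/def2-SVP, the saddle point's and those of the minima on both sides, the barrier in electronic energy above the reactant at its lowest located minimum in the gas phase comes to 34.6 kcal/mol at B3LYP-D3(BJ)/def2-SVP, 36.0 kcal/mol at B3LYP/6-31G(d), 42.2 kcal/mol at M06-2X/6-31G(d) and 40.6 kcal/mol at ωB97M-V/def2-TZVP. Set against B3LYP-D3(BJ)/def2-SVP, B3LYP/6-31G(d)//B3LYP-D3(BJ)/def2-SVP raises the barrier, counted from the reactant at its lowest located minimum, by 1.4 kcal/mol, both in electronic energy in the gas phase. Set against B3LYP-D3(BJ)/def2-SVP, M06-2X/6-31G(d)//B3LYP-D3(BJ)/def2-SVP raises the barrier, counted from the reactant at its lowest located minimum, by 7.6 kcal/mol, both in electronic energy in the gas phase.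

B: Where does the step lead?

A: The calculation places the product at an 11.1 kcal/mol reaction energy in electronic energy between the minima at the two ends of the path at ωB97M-V/def2-TZVP//B3LYP-D3(BJ)/def2-SVP in the gas phase. The geometry's own method has a 12.8 kcal/mol reaction energy in electronic energy between the minima at the two ends of the path at B3LYP-D3(BJ)/def2-SVP in the gas phase. The two relaxed molecules give a 9.7 kcal/mol reaction energy in electronic energy between the separate, relaxed molecules of the two sides at ωB97M-V/def2-TZVP//B3LYP-D3(BJ)/def2-SVP in the gas phase. The blind forecast of -9.0 kcal/mol for the reaction energy in electronic energy between the separate, relaxed molecules of the two sides at ωB97M-V/def2-TZVP//B3LYP-D3(BJ)/def2-SVP in the gas phase lies 18.7 kcal/mol under the calculated value.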